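On seeing `CC[C:3](=[O:6])/[CH:9]=[C:5](/C)[O:1][C:7](=O)SC>>CC/[C:3]([O:6][C:7](=O)SC)=[CH:9]/[C:5](C)=[O:1]`, the forecaster judged the two ends of the chain nearly equivalent. As drawn, from left to right, this step is a 1,5-shift of an acyl group between the two oxygens of an enol ester of a 1,3-dicarbonyl compound. In the reactant, C7 is the carbonyl carbon of the migrating group and is bonded to O1 and to sulfur, while O6 is the carbonyl oxygen on C3. O1 and O6 stand at the two ends of the chain O1, C5, C9, C3, O6, with a methyl group on C5 and an ethyl group on C3. As drawn, O6-C7 forms and O1-C7 breaks. C3-C9 rises to a double bond, and C5-O1 rises to a double bond. O6-C3 drops to a single bond, and C9-C5 drops to a single bond.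

The forecaster reasoned that the ethyl group and the methyl group should change essentially nothing electronically. From this the forecaster expected an essentially symmetric transition state, with the breaking and the forming carbon-oxygen bond of nearly the same length and each stretched beyond a normal ester bond. The forecaster judged C7 open to attack because the methylthio group should be a poorer pi donor than an alkoxy group. It argued that sulfur would help the tetrahedral arrangement less than a second oxygen would. It reasoned that the carbonyl oxygen O6 would be a reasonable nucleophile. The arrangement of the chain should be favourable, but it would demand twisting with partial loss of conjugation. Weighing these points, the forecaster judged what the barrier of this thermal unimolecular step should be. The forecaster expected a central transition state since the step should be nearly thermoneutral and the two carbon-oxygen bonds should be exchanged in a balanced way.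

The calculation can be taken up at the two distances to C7. On the side of O1 the path opens with an O1-C7 distance of 1.37 Å at the reactant end of the path, and next comes an O1-C7 distance of 1.66 Å at the transition state. The forecast of 1.90 Å for O1-C7 was 0.24 Å too long. On the side of O6 the path closes with an O6-C7 distance of 1.37 Å at the product end of the path, set against an O6-C7 distance of 1.68 Å at the transition state. The forecast of 1.90 Å for O6-C7 was 0.22 Å too long. O6-C7 at the transition state, 1.68 Å, and O1-C7, 1.66 Å, are about the same.

Distances are one measure of the saddle point, and electron counts are another. By bond order is meant the Wiberg bond order in the IAO basis, by charge the IAO charge, at B3LYP-D3(BJ)/def2-SVP. The two bonds to C7 show an O6-C7 bond order of 0.53 at the transition state and an O1-C7 bond order of 0.55. Inside the chain the optimised structure carries a C3-C9 bond order of 1.36, a C9-C5 bond order of 1.36 and an O6-C3 bond order of 1.38. At the other end of the chain stands a C5-O1 bond order of 1.37. The migrating carbon pairs C7 with a charge of 0.40 e at the reactant end of the path with C7 with a charge of 0.42 e at the transition state. Its incoming partner pairs O6 with a charge of -0.42 e at the reactant end of the path with O6 with a charge of -0.36 e at the transition state. Its outgoing partner pairs O1 with a charge of -0.32 e at the reactant end of the path with O1 with a charge of -0.35 e at the transition state.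

Next comes the shape of the path and the place of the saddle point on it. The path has a single stage. O6-C7 stands at 53% of its change in bond order at the transition state, and O1-C7 stands at 45% of its change in bond order. The two forming and breaking bonds have made 49% of their change in bond order on average, with a synchronicity of 0.92 at the transition state. The blind forecast that the transition state would be central holds: the transition state is central.

That leaves the energies. Unless something else is named, an energy here is an electronic energy at ωB97M-V/def2-TZVP on geometries from B3LYP-D3(BJ)/def2-SVP in the gas phase, and a barrier is counted from the reactant at its lowest located minimum. Between the two sides stands a reaction energy of 0.3 kcal/mol in electronic energy between the separate, relaxed molecules of the two sides at ωB97M-V/def2-TZVP//B3LYP-D3(BJ)/def2-SVP in the gas phase. A continuum medium enters the climb as follows. Going from the gas phase to the SMD (solvation model based on density) continuum model of toluene at B3LYP-D3(BJ)/def2-SVP, in electronic energy, moves the barrier, counted from the reactant at its lowest located minimum, by 0.7 kcal/mol, which counts as about the same. Going from the gas phase to the SMD (solvation model based on density) continuum model of acetonitrile at B3LYP-D3(BJ)/def2-SVP, in electronic energy, lowers the barrier, counted from the reactant at its lowest located minimum, by 1.4 kcal/mol. For the isolated molecule, on the geometries optimised at B3LYP-D3(BJ)/def2-SVP, the saddle point's and those of the minima on both sides, the barrier in electronic energy above the reactant at its lowest located minimum in the gas phase comes to 18.4 kcal/mol at B3LYP-D3(BJ)/def2-SVP, 20.8 kcal/mol at M06-2X/6-31G(d), 21.8 kcal/mol at M06-2X/def2-TZVP, 20.4 kcal/mol at ωB97X-D/6-311+G(d,p) and 19.1 kcal/mol at ωB97M-V/def2-TZVP. The blind forecast of 27.0 kcal/mol for the barrier in electronic energy above the reactant at its lowest located minimum at ωB97M-V/def2-TZVP//B3LYP-D3(BJ)/def2-SVP in the gas phase was 7.9 kcal/mol too high.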